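What actually sits on the reacting atoms? In `O=C(C(F)(F)F)[C:1]#[N+:8][S-:2]`, C1 carries a carbonyl group that bears a trifluoromethyl group, C1 is triply bonded to N8, and N8 is joined to S2, the end atom of the chain. N8 has a formal positive charge and S2 a formal negative charge. In `N#CC[N:7]=[CH2:3]`, C3 is an unsubstituted methylene end, double-bonded to N7, and N7 carries a methylene group that bears a cyano group. The change as drawn is `O=C(C(F)(F)F)[C:1]#[N+:8][S-:2].N#CC[N:7]=[CH2:3]>>N#CC[N:7]1[S:2][N:8]=[C:1](C(=O)C(F)(F)F)[CH2:3]1`. Two bonds form, C1-C3 and S2-N7. C3-N7 drops to a single bond, and C1-N8, triple on the left, stands double on the right. The product holds a ring of five atoms: C1, C3, N7, S2 and N8. As drawn, from left to right, this step is a 1,3-dipolar cycloaddition of a nitrile sulfide to an imine. This way round is computed here as a rival to the other one; whether partners of these two kinds take it in an experiment is not said here.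

What has to be known next? The height of the barrier, and whether a number for it belongs to one level alone. The saddle point and the minima on both sides were optimised at B3LYP-D3(BJ)/def2-SVP, and every other level is a single point on those optimised structures. How far does each change of level carry the barrier? What does it do to the reaction energy? Before any number enters, a convention has to be fixed: unless something else is named, an energy here is an electronic energy at B3LYP-D3(BJ)/def2-SVP in the gas phase, and a barrier is counted from the separated molecules.

Begin with the level whose name opens like that of the geometry's own. Set against B3LYP-D3(BJ)/def2-SVP, B3LYP/6-31G(d)//B3LYP-D3(BJ)/def2-SVP raises the barrier, counted from the separated molecules, by 8.7 kcal/mol, both in electronic energy in the gas phase. Two further levels keep the basis set of the geometry's own level. Set against B3LYP-D3(BJ)/def2-SVP, PBE0-D3(BJ)/def2-SVP//B3LYP-D3(BJ)/def2-SVP moves the barrier, counted from the separated molecules, by 0.9 kcal/mol, which counts as about the same, both in electronic energy in the gas phase. Set against B3LYP-D3(BJ)/def2-SVP, ωB97X-D/def2-SVP//B3LYP-D3(BJ)/def2-SVP raises the barrier, counted from the separated molecules, by 4.0 kcal/mol, both in electronic energy in the gas phase. The two remaining levels bring other basis sets. Set against B3LYP-D3(BJ)/def2-SVP, M06-2X/6-311+G(d,p)//B3LYP-D3(BJ)/def2-SVP raises the barrier, counted from the separated molecules, by 4.5 kcal/mol, both in electronic energy in the gas phase. Set against B3LYP-D3(BJ)/def2-SVP, ωB97M-V/def2-TZVP//B3LYP-D3(BJ)/def2-SVP raises the barrier, counted from the separated molecules, by 4.7 kcal/mol, both in electronic energy in the gas phase.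

Those are differences, and a sceptic asks for the values behind them. The reference value is a barrier of 4.8 kcal/mol in electronic energy above the separated molecules at B3LYP-D3(BJ)/def2-SVP in the gas phase. The level tested to begin with gives a barrier of 13.5 kcal/mol in electronic energy above the separated molecules at B3LYP/6-31G(d)//B3LYP-D3(BJ)/def2-SVP in the gas phase. Next stands a barrier of 3.9 kcal/mol in electronic energy above the separated molecules at PBE0-D3(BJ)/def2-SVP//B3LYP-D3(BJ)/def2-SVP in the gas phase. Then comes a barrier of 8.8 kcal/mol in electronic energy above the separated molecules at ωB97X-D/def2-SVP//B3LYP-D3(BJ)/def2-SVP in the gas phase. The calculation continues with a barrier of 9.3 kcal/mol in electronic energy above the separated molecules at M06-2X/6-311+G(d,p)//B3LYP-D3(BJ)/def2-SVP in the gas phase. The last entry is a barrier of 9.5 kcal/mol in electronic energy above the separated molecules at ωB97M-V/def2-TZVP//B3LYP-D3(BJ)/def2-SVP in the gas phase.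

What of the two ends of the step, the reactants and the ring? The reference value here is a reaction energy of -35.0 kcal/mol in electronic energy between the separate, relaxed molecules of the two sides at B3LYP-D3(BJ)/def2-SVP in the gas phase. In the same order of levels, the next value is a reaction energy of -26.7 kcal/mol in electronic energy between the separate, relaxed molecules of the two sides at B3LYP/6-31G(d)//B3LYP-D3(BJ)/def2-SVP in the gas phase. Beside it stands a reaction energy of -43.8 kcal/mol in electronic energy between the separate, relaxed molecules of the two sides at PBE0-D3(BJ)/def2-SVP//B3LYP-D3(BJ)/def2-SVP in the gas phase. Then comes a reaction energy of -42.3 kcal/mol in electronic energy between the separate, relaxed molecules of the two sides at ωB97X-D/def2-SVP//B3LYP-D3(BJ)/def2-SVP in the gas phase. Next is a reaction energy of -40.5 kcal/mol in electronic energy between the separate, relaxed molecules of the two sides at M06-2X/6-311+G(d,p)//B3LYP-D3(BJ)/def2-SVP in the gas phase. The last entry is a reaction energy of -45.9 kcal/mol in electronic energy between the separate, relaxed molecules of the two sides at ωB97M-V/def2-TZVP//B3LYP-D3(BJ)/def2-SVP in the gas phase.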